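A sceptic starts with what can be pinned down, and here that is the frontier orbitals of the two molecules in this reaction: `COC[S-:3].N#CCC[S:6][S:8]CCC#N>>COC[S:3][S:6]CCC#N.N#CCC[S-:8]`. Here partner A is `COC[S-:3]`, which bears S3, and partner B is `N#CCC[S:6][S:8]CCC#N`, which bears S6 and S8. For partner A the calculation places the HOMO of partner A at -5.1 eV at B3LYP-D3(BJ)/ma-def2-SVP (with p functions on hydrogen), beside the LUMO of partner A at 0.5 eV at B3LYP-D3(BJ)/ma-def2-SVP (with p functions on hydrogen). Partner B has the HOMO of partner B at -7.0 eV at B3LYP-D3(BJ)/ma-def2-SVP (with p functions on hydrogen), beside the LUMO of partner B at -1.2 eV at B3LYP-D3(BJ)/ma-def2-SVP (with p functions on hydrogen). Which filled orbital faces which empty one across the narrower gap? The gap from the HOMO of partner A to the LUMO of partner B at B3LYP-D3(BJ)/ma-def2-SVP (with p functions on hydrogen), 3.9 eV, is smaller than the gap from the HOMO of partner B to the LUMO of partner A at B3LYP-D3(BJ)/ma-def2-SVP (with p functions on hydrogen), 7.4 eV. That pairing is a statement about orbitals of the separate molecules, and the electrons themselves still have to be followed along the path.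

As drawn, from left to right, this step is a thiol-disulfide exchange, in which a thiolate attacks one sulfur of a disulfide and the other sulfur leaves as a thiolate. This calculation treats one thiolate anion and one disulfide in a continuum model of the solvent, with no explicit solvent molecule and with no thiol or added base.

What can the drawing itself tell us? S3 carries the formal negative charge and stands on a methylene group that bears a methoxy group. S6 and S8 are joined to each other, and each carries a chain of two methylene groups ending in a cyano group. S3-S6 forms and S6-S8 breaks. Three things have to be known now: how long these two bonds are at the saddle point, how far each has changed there, and what the step costs.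

Lengths need their end points. The bond to be broken starts from an S6-S8 distance of 2.11 Å at the reactant end of the path, and the new one ends at an S3-S6 distance of 2.11 Å at the product end of the path. Between those ends, the optimised saddle point has 2.51 Å for S3-S6 and 2.47 Å for S6-S8 at the transition state. What angle do the three sulfur atoms make there? The structure shows an angle S3-S6-S8 of 176° at the transition state, and it has a single imaginary frequency of 126i cm-1.

How far has each bond changed? The terms need fixing: by bond order is meant the Wiberg bond order in the IAO basis, by charge the IAO charge, at B3LYP-D3(BJ)/ma-def2-SVP (with p functions on hydrogen). S3-S6 has covered 47% of the way to its product bond order at the transition state, and S6-S8 has covered 49% of the way to its product bond order. Where, then, does this point stand on the path? The saddle point is central, with a synchronicity of 0.98 at the transition state.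

Do the electrons really travel from partner A to partner B? The calculation has a charge of -0.83 e on S3 at the reactant end of the path, against a charge of -0.43 e on S3 at the transition state. The leaving sulfur shows a charge of -0.02 e on S8 at the reactant end of the path, against a charge of -0.38 e on S8 at the transition state. At the saddle point, partner A has given up 0.53 e of charge at the transition state.

Now the cost, whose terms also need stating: what follows is free energy (harmonic, 1 atm) at PBE0-D3(BJ)/def2-TZVP on geometries from B3LYP-D3(BJ)/ma-def2-SVP (with p functions on hydrogen) in a conductor-like polarizable continuum model of water, with each barrier counted from the separated molecules, wherever nothing else is named; the geometries were optimised in that medium too. What does it take to bend each partner into shape? The electronic distortion energy of partner A at B3LYP-D3(BJ)/ma-def2-SVP (with p functions on hydrogen) in a conductor-like polarizable continuum model of water, 0.2 kcal/mol, is smaller than that of partner B, 16.9 kcal/mol. Set against those costs stands an electronic interaction energy of -18.7 kcal/mol between the two distorted partners at the transition state at B3LYP-D3(BJ)/ma-def2-SVP (with p functions on hydrogen) in a conductor-like polarizable continuum model of water.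

How high is the step, then? The computed answer is a barrier of 11.4 kcal/mol in free energy (harmonic, 1 atm) above the separated molecules at PBE0-D3(BJ)/def2-TZVP//B3LYP-D3(BJ)/ma-def2-SVP (with p functions on hydrogen) in a conductor-like polarizable continuum model of water. And where does it end? The two sides are separated by a -1.2 kcal/mol reaction energy in free energy (harmonic, 1 atm) between the separate, relaxed molecules of the two sides at PBE0-D3(BJ)/def2-TZVP//B3LYP-D3(BJ)/ma-def2-SVP (with p functions on hydrogen) in a conductor-like polarizable continuum model of water.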